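A: In `C[S@:5](=[O:2])[C:9](C)(CC1OCCO1)[CH3:8]>>C[S:5][OH:2].C[C:9](CC1OCCO1)=[CH2:8]`, the bonds to make and break are these: H8-O2 forms, H8-C8 breaks and C9-S5 breaks. C8-C9 rises to a double bond in the product on the right, and S5-O2 drops to a single bond.

B: So H8 passes from the methyl carbon C8 to O2, the oxygen on S5, and C9 gives up its sulfur. The ring with its two oxygens stays as drawn on the side chain.

A: Yes. As drawn, from left to right, this step is a sulfoxide syn elimination.

B: Which structures does the calculation rest on?

A: The saddle point and the minima on both sides were optimised at B3LYP-D3(BJ)/def2-SVP. Every other level is a single point on those geometries.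

B: Then two questions stand open. How high is the barrier at each level, and how far apart do the numbers lie?

A: Begin with the convention. In what comes, energies are given in electronic energy at B3LYP-D3(BJ)/def2-SVP in the gas phase and a barrier is counted from the reactant at its lowest located minimum, unless something else is named. The geometry's own level has a barrier of 24.4 kcal/mol above the reactant at its lowest located minimum, in electronic energy at B3LYP-D3(BJ)/def2-SVP in the gas phase. The first single point yields a barrier of 24.1 kcal/mol above the reactant at its lowest located minimum, in electronic energy at B3LYP/6-31G(d)//B3LYP-D3(BJ)/def2-SVP in the gas phase.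

B: The next three levels share one functional and differ in basis set. What do they give?

A: The first of them yields a barrier of 31.7 kcal/mol above the reactant at its lowest located minimum, in electronic energy at M06-2X/6-31G(d)//B3LYP-D3(BJ)/def2-SVP in the gas phase. The second yields a barrier of 30.0 kcal/mol above the reactant at its lowest located minimum, in electronic energy at M06-2X/6-311+G(d,p)//B3LYP-D3(BJ)/def2-SVP in the gas phase. The third yields a barrier of 33.3 kcal/mol above the reactant at its lowest located minimum, in electronic energy at M06-2X/def2-TZVP//B3LYP-D3(BJ)/def2-SVP in the gas phase.

B: And the remaining level?

A: There the step has a barrier of 29.1 kcal/mol above the reactant at its lowest located minimum, in electronic energy at ωB97X-D/def2-SVP//B3LYP-D3(BJ)/def2-SVP in the gas phase.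

B: Now the reaction energies, in the same order.

A: The geometry's own level has a reaction energy that comes to 14.4 kcal/mol between the separate, relaxed molecules of the two sides, in electronic energy at B3LYP-D3(BJ)/def2-SVP in the gas phase. The first single point yields a reaction energy that comes to 7.5 kcal/mol between the separate, relaxed molecules of the two sides, in electronic energy at B3LYP/6-31G(d)//B3LYP-D3(BJ)/def2-SVP in the gas phase. The trio with one functional yields, in turn, a reaction energy that comes to 15.7 kcal/mol between the separate, relaxed molecules of the two sides, in electronic energy at M06-2X/6-31G(d)//B3LYP-D3(BJ)/def2-SVP in the gas phase. Next comes a reaction energy that comes to 11.3 kcal/mol between the separate, relaxed molecules of the two sides, in electronic energy at M06-2X/6-311+G(d,p)//B3LYP-D3(BJ)/def2-SVP in the gas phase. Then comes a reaction energy that comes to 16.6 kcal/mol between the separate, relaxed molecules of the two sides, in electronic energy at M06-2X/def2-TZVP//B3LYP-D3(BJ)/def2-SVP in the gas phase. The remaining level has a reaction energy that comes to 13.6 kcal/mol between the separate, relaxed molecules of the two sides, in electronic energy at ωB97X-D/def2-SVP//B3LYP-D3(BJ)/def2-SVP in the gas phase.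

B: Back to the barrier. How far does each single point stand from the geometry's own level?

A: Take them in the same order. Set against B3LYP-D3(BJ)/def2-SVP, B3LYP/6-31G(d)//B3LYP-D3(BJ)/def2-SVP moves the barrier, counted from the reactant at its lowest located minimum, by 0.3 kcal/mol: the two values count as about the same; both barriers are in electronic energy in the gas phase.

B: And the trio?

A: For its first member, set against B3LYP-D3(BJ)/def2-SVP, M06-2X/6-31G(d)//B3LYP-D3(BJ)/def2-SVP raises the barrier, counted from the reactant at its lowest located minimum, by 7.3 kcal/mol; both barriers are in electronic energy in the gas phase. For its second, set against B3LYP-D3(BJ)/def2-SVP, M06-2X/6-311+G(d,p)//B3LYP-D3(BJ)/def2-SVP raises the barrier, counted from the reactant at its lowest located minimum, by 5.6 kcal/mol; both barriers are in electronic energy in the gas phase. For its third, set against B3LYP-D3(BJ)/def2-SVP, M06-2X/def2-TZVP//B3LYP-D3(BJ)/def2-SVP raises the barrier, counted from the reactant at its lowest located minimum, by 8.9 kcal/mol; both barriers are in electronic energy in the gas phase.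

B: That leaves one level.

A: For that one, set against B3LYP-D3(BJ)/def2-SVP, ωB97X-D/def2-SVP//B3LYP-D3(BJ)/def2-SVP raises the barrier, counted from the reactant at its lowest located minimum, by 4.7 kcal/mol; both barriers are in electronic energy in the gas phase.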